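`O=[C:3]=[CH:7]F.CCC(C)=[C:6]=[O:5]`

On C7 of fluoroketene, `O=[C:3]=[CH:7]F`, sit one fluorine atom and one hydrogen atom. C7 is joined by a double bond to C3, the inner carbon of this molecule, and C3 carries a terminal oxygen, also by a double bond. In the partner molecule, ethyl methyl ketene, `CCC(C)=[C:6]=[O:5]`, the inner carbon is C6 and the terminal oxygen is O5. The carbon next to C6 bears an ethyl group and a methyl group and has no hydrogen. The reaction as drawn is `O=[C:3]=[CH:7]F.CCC(C)=[C:6]=[O:5]>>CC/C(C)=[C:6]1\[C@@H:7](F)[C:3](=O)[O:5]1`. Two bonds form, one at each end of the pairing. The new bond C7-C6 forms between the carbon that bears fluorine and the inner carbon of the partner, and the new bond C3-O5 forms between the inner carbon of the fluorinated molecule and the terminal oxygen of the partner. C7-C3 drops to a single bond, and C6-O5 drops to a single bond. The product, `CC/C(C)=[C:6]1\[C@@H:7](F)[C:3](=O)[O:5]1`, contains a four-membered ring of three carbons and one oxygen. Going round this ring, the atoms are C3, O5, C6 and C7. Each starting molecule supplies two of them: C3 and C7 come from the fluorinated molecule, C6 and O5 from its partner. The fluorine and the hydrogen stay on C7, which is now a ring carbon and a stereocentre as drawn. The oxygen on C3 stays outside the ring as a carbonyl oxygen, and O5 is the ring oxygen between C3 and C6, so the product is a lactone. C6 keeps its double bond to the carbon that bears the ethyl and methyl groups. That double bond now stands outside the ring, and both groups remain on its outer carbon.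

This reaction's class has a card, which rests on 44 reactions of our own computing; each is, as drawn, a [2+2] cycloaddition of two ketenes to a 4-alkylidene beta-lactone (the diketene type), and has a path that joins its two ends; all of them pair ketene or a monosubstituted ketene with a disubstituted ketene, and have 8 to 10 non-hydrogen atoms in all. At ωB97M-V/def2-TZVP//B3LYP-D3(BJ)/def2-SVP in the gas phase, all energies are electronic; a barrier counts from the separated molecules. On the card the middle eight tenths of the barriers run from 9.5 kcal/mol to 20.2 kcal/mol, around a median of 15.7 kcal/mol. How far such an estimate carries, the members show: left out in turn and given the median of the others, they are missed by 3.5 kcal/mol on the mean; for 43% of them the estimate lies within two kcal/mol. Left out in its turn, this reaction is given 15.9 kcal/mol. Computed for this reaction itself, the barrier is 14.3 kcal/mol. Among the card's barriers this one lies inside the span that holds eight of ten. The estimate came out 1.6 kcal/mol too high, a miss smaller than the card's mean error of 3.5 kcal/mol. At the saddle point, for C7-C6 the card's middle eight tenths run from 1.63 Å to 2.05 Å, the card's estimate is 1.91 Å, the calculated length 2.06 Å; for C3-O5 the card's middle eight tenths run from 2.18 Å to 2.51 Å, the card's estimate is 2.42 Å, the calculated length 2.16 Å. Judged by how far the bond changes have come, the transition state is early.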